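What could the forecaster see, and what not? It had the drawing: `CC(=O)[CH:8]=[N+:5]=[N-:1].CC(C)C[C:7]#[CH:3]>>CC(=O)[C@@H:8]1[N:5]=[N:1][C:7](CC(C)C)=[CH:3]1`. The new bonds C8-C3 and N1-C7 close a ring of five atoms. The acetyl group stands on C8, the branched alkyl chain stands on C7, and C3 carries a hydrogen. The forecaster could read all of that from the structures. It could not see the height of the barrier or the lengths of the forming bonds at the saddle point.

As drawn, from left to right, this step is a 1,3-dipolar cycloaddition of a diazo compound to an alkyne.

Partner A is `CC(=O)[CH:8]=[N+:5]=[N-:1]`, which bears N1, N5 and C8, and partner B is `[CH:3]#[C:7]CC(C)C`, which bears C3 and C7.

What has to be known to estimate a barrier? The forecaster reasoned that the acetyl group on C8 would lower the highest occupied orbital of the diazo part and make it a weaker nucleophile toward an alkyne with only an alkyl group. It reasoned that this alkyne would be a poor partner too, with a short and stiff pi system. The forecaster inferred a figure for the barrier in enthalpy from these two points. What about the forming bonds? The forecaster argued that C8 should be the nucleophilic end and should reach toward the unsubstituted carbon C3, whose orbital lobe would be larger. C8-C3 should then be the shorter forming bond, and N1-C7 should remain noticeably longer. The forecaster reasoned that a strongly exothermic ring closure would bring an early transition state.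

What does the path itself look like? Along the path the bonds change in one stage, and the saddle point has a single imaginary frequency of 487i cm-1. C8-C3 makes up 62% of the stretching of the two forming bonds in the imaginary mode, while N1-C7 makes up 38% of the stretching of the two forming bonds in the imaginary mode.

How long are the forming bonds at that point? The optimised structure has C8-C3 at 2.19 Å at the transition state. The forecast of 2.25 Å for C8-C3 is 0.06 Å longer than the calculated value and counts as a hit. On the nitrogen side of the ring, the same structure has N1-C7 at 2.28 Å. The forecast of 2.60 Å for N1-C7 is 0.32 Å longer than the calculated value. Where do these two bonds end up? The finished ring has C8-C3 at 1.49 Å at the product end of the path and N1-C7 at 1.44 Å.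

Lengths describe where the atoms sit, and the next question concerns bonding, which needs a convention: charges are IAO charges and bond orders are Wiberg bond orders in the IAO basis, at B3LYP-D3(BJ)/def2-SVP. What bonding is present at the saddle point? The new bonds show a bond order of 0.32 for C8-C3 at the transition state and a bond order of 0.27 for N1-C7. Within the two starting molecules, the same structure has a bond order of 1.25 for C8-N5, a bond order of 2.52 for C3-C7 and a bond order of 2.28 for N5-N1. How far have the new bonds come? C8-C3 has covered 31% of the way to its product bond order, and N1-C7 has covered 25% of the way to its product bond order. On average the two forming bonds stand at 28% of their change in bond order. As for the place of the saddle point along the path, the blind forecast that the transition state would be early holds: the transition state is early.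

That leaves the energies, and a sceptic asks first what they refer to: the setting, unless another is named: enthalpy, ωB97M-V/def2-TZVP//B3LYP-D3(BJ)/def2-SVP, the gas phase, with a barrier measured from the separated molecules. What is the climb made of? The 21.4 kcal/mol of electronic energy to distort partner A, the 9.2 kcal/mol of electronic energy to distort partner B and the electronic interaction energy of -15.6 kcal/mol between them add up to the barrier of 15.0 kcal/mol in electronic energy above the separated molecules at B3LYP-D3(BJ)/def2-SVP in the gas phase. What lies at the far end of the path? The whole step comes to a reaction energy of -46.3 kcal/mol between the separate, relaxed molecules of the two sides, in enthalpy at ωB97M-V/def2-TZVP//B3LYP-D3(BJ)/def2-SVP in the gas phase. And how high is the climb in enthalpy? The calculation arrives at a barrier of 18.9 kcal/mol above the separated molecules, in enthalpy at ωB97M-V/def2-TZVP//B3LYP-D3(BJ)/def2-SVP in the gas phase. The blind forecast of 19.5 kcal/mol for the barrier in enthalpy above the separated molecules at ωB97M-V/def2-TZVP//B3LYP-D3(BJ)/def2-SVP in the gas phase lies 0.6 kcal/mol over the calculated value and counts as a hit.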